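Begin with what is drawn: `c1coc([C:11](/[CH:5]=[CH:3]\[CH:9]=[CH2:8])=[CH:6]/[CH:1]=[CH2:4])c1>>c1coc([C:11]2=[CH:5]/[CH:3]=[CH:9]\[CH2:8][CH2:4]/[CH:1]=[CH:6]\2)c1`. C8 and C4 are the two methylene ends of one chain of eight carbons, and neither carries a group. The only substituent is a furan ring on C11, in the interior of the chain. C6 and C1 stand between C11 and C4, while C5, C3 and C9 stand between C11 and C8. One bond forms, C8-C4, and none breaks. C9-C3, C5-C11 and C6-C1 rise to double bonds; C8-C9, C3-C5, C11-C6 and C1-C4 drop to single bonds. The product is drawn with a ring of eight carbons.

What has to be known before anyone quotes a height? Which kind of energy is meant, and counted from where? Does the figure stay put when the kind of energy, the method or the surroundings are changed? And where does the step end?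

As drawn, from left to right, this step is an 8 pi electrocyclic ring closure of an octatetraene. The barrier is counted from the lowest conformer of the tetraene; the reactant end of the computed path is a coiled form of the chain that lies above that conformer, so a height counted from that end is smaller and is not the barrier of the reaction.

A height needs a convention: here the level is ωB97M-V/def2-TZVP//B3LYP-D3(BJ)/def2-SVP in the gas phase, energies are told in electronic energy and a barrier is measured from the reactant at its lowest located minimum, save where something else is named. How high, then, is the saddle point? The calculation puts it at a barrier of 18.5 kcal/mol above the reactant at its lowest located minimum, in electronic energy at ωB97M-V/def2-TZVP//B3LYP-D3(BJ)/def2-SVP in the gas phase.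

That figure is bare electronic energy. What stands once zero-point energy is added? The step then shows a barrier of 19.3 kcal/mol above the reactant at its lowest located minimum, in electronic energy with zero-point energy at ωB97M-V/def2-TZVP//B3LYP-D3(BJ)/def2-SVP in the gas phase.

The enthalpy of activation is the heat content of the saddle point minus that of the reactant, with vibrational and thermal energy included. For this closure the calculation arrives at a barrier of 18.3 kcal/mol above the reactant at its lowest located minimum, in enthalpy at ωB97M-V/def2-TZVP//B3LYP-D3(BJ)/def2-SVP in the gas phase.

And in free energy? The step carries a barrier of 21.0 kcal/mol above the reactant at its lowest located minimum, in free energy (harmonic, 1 atm) at ωB97M-V/def2-TZVP//B3LYP-D3(BJ)/def2-SVP in the gas phase. Does the treatment of low modes matter? It yields a barrier of 20.5 kcal/mol above the reactant at its lowest located minimum, in free energy (low modes after Grimme, 1 atm) at ωB97M-V/def2-TZVP//B3LYP-D3(BJ)/def2-SVP in the gas phase. And the standard state? The other choice brings a barrier of 21.0 kcal/mol above the reactant at its lowest located minimum, in free energy (harmonic, 1 M) at ωB97M-V/def2-TZVP//B3LYP-D3(BJ)/def2-SVP in the gas phase and a barrier of 20.5 kcal/mol above the reactant at its lowest located minimum, in free energy (low modes after Grimme, 1 M) at ωB97M-V/def2-TZVP//B3LYP-D3(BJ)/def2-SVP in the gas phase.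

Now keep the geometries and swap the method. What then? The barrier in electronic energy above the reactant at its lowest located minimum in the gas phase, always with the saddle point and the minima on both sides as optimised at B3LYP-D3(BJ)/def2-SVP, comes to 13.2 kcal/mol at B3LYP-D3(BJ)/def2-SVP, 15.4 kcal/mol at B3LYP/6-31G(d), 15.6 kcal/mol at M06-2X/6-31G(d), 16.1 kcal/mol at ωB97X-D/def2-SVP and 18.5 kcal/mol at ωB97M-V/def2-TZVP.

How far does each stand from the method that made the geometries? With B3LYP-D3(BJ)/def2-SVP as the reference, B3LYP/6-31G(d)//B3LYP-D3(BJ)/def2-SVP gives a barrier, counted from the reactant at its lowest located minimum, that is 2.2 kcal/mol higher, in electronic energy in the gas phase. Next, with B3LYP-D3(BJ)/def2-SVP as the reference, M06-2X/6-31G(d)//B3LYP-D3(BJ)/def2-SVP gives a barrier, counted from the reactant at its lowest located minimum, that is 2.4 kcal/mol higher, in electronic energy in the gas phase. The remaining case is this: with B3LYP-D3(BJ)/def2-SVP as the reference, ωB97X-D/def2-SVP//B3LYP-D3(BJ)/def2-SVP gives a barrier, counted from the reactant at its lowest located minimum, that is 2.9 kcal/mol higher, in electronic energy in the gas phase.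

Does a surrounding continuum alter the height? Going from the gas phase to a conductor-like polarizable continuum model of acetonitrile at B3LYP-D3(BJ)/def2-SVP, in electronic energy, moves the barrier, counted from the reactant at its lowest located minimum, by 0.1 kcal/mol: the two values count as about the same, and going from the gas phase to the SMD (solvation model based on density) continuum model of acetonitrile at B3LYP-D3(BJ)/def2-SVP, in electronic energy, moves the barrier, counted from the reactant at its lowest located minimum, by 0.5 kcal/mol: the two values count as about the same. Next, going from the gas phase to a conductor-like polarizable continuum model of toluene at B3LYP-D3(BJ)/def2-SVP, in electronic energy, moves the barrier, counted from the reactant at its lowest located minimum, by 0.1 kcal/mol: the two values count as about the same, and going from the gas phase to the SMD (solvation model based on density) continuum model of toluene at B3LYP-D3(BJ)/def2-SVP, in electronic energy, moves the barrier, counted from the reactant at its lowest located minimum, by 0.5 kcal/mol: the two values count as about the same.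

Where does the step lead? The closure has a reaction energy that comes to -22.4 kcal/mol between the minima at the two ends of the path, in electronic energy at ωB97M-V/def2-TZVP//B3LYP-D3(BJ)/def2-SVP in the gas phase. It also shows a reaction energy that comes to -21.3 kcal/mol between the minima at the two ends of the path, in electronic energy at B3LYP-D3(BJ)/def2-SVP in the gas phase.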